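`Br[C:9]#[N+:8][O-:6].O=C1C=CC(=O)[CH:1]=[C:2]1Br`

Two bonds have to be made, C9-C1 and O6-C2, and each forms in the same step, while no bond has to be broken outright: C9-N8 drops from the triple bond as drawn to a double bond, and C1-C2 drops to a single bond. With labels on the reacting atoms, the step is `Br[C:9]#[N+:8][O-:6].O=C1C=CC(=O)[CH:1]=[C:2]1Br>>O=C1C=CC(=O)[C@H:1]2[C:9](Br)=[N:8][O:6][C@@:2]12Br`. One reactant, `Br[C:9]#[N+:8][O-:6]`, is an open chain: a bromine sits on C9, C9 is triple-bonded to N8, and N8 is bonded to O6. N8 carries a formal positive charge and O6 a formal negative charge, and the molecule is neutral overall. The bromine is the one substituent on this chain. The other reactant, `O=C1C=CC(=O)[CH:1]=[C:2]1Br`, is a bromoquinone: a six-membered carbon ring with two ketone carbonyl groups opposite each other. On one side, these carbonyl groups are linked by a ring double bond that carries only hydrogens; on the other side, they are linked by C1 and C2. C1 bears a hydrogen and C2 bears a bromine, and each of the two is bonded directly to one of the carbonyl carbons. The product, `O=C1C=CC(=O)[C@H:1]2[C:9](Br)=[N:8][O:6][C@@:2]12Br`, is bicyclic. A new five-membered isoxazoline ring runs through C1, C9, N8, O6 and C2, and it shares the edge between C1 and C2 with the six-membered ring. The bromine on C9 stays there, next to N8 in the new ring. The other bromine stays on C2, which now has four neighbours other than hydrogen: bromine, O6, C1 and a carbonyl carbon. C1 keeps its hydrogen. Both carbonyl groups and the second ring double bond stand unchanged in the product, and no atom of either reactant is lost.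

A card of this reaction's class is counted over 54 reactions that we have computed ourselves, each with a path that joins its two ends; each is, as drawn, a 1,3-dipolar cycloaddition of a nitrile oxide to an alkene; all of them pair a nitrile oxide with a doubly activated cyclic alkene; the card was counted without this reaction, of which the same holds. A barrier counts from the separated molecules; all energies are electronic, at ωB97M-V/def2-TZVP//B3LYP-D3(BJ)/def2-SVP in the gas phase. On the card the middle eight tenths of the barriers run from 5.1 kcal/mol to 12.6 kcal/mol, around a median of 7.4 kcal/mol: that median is the estimate for this reaction. As an estimate for a member left out, the median of the others has a mean absolute error of 2.3 kcal/mol; for 56% of the members it lies within two kcal/mol. Computed for this reaction itself, the barrier is 7.9 kcal/mol. That lies inside the span of the card's middle eight tenths. The estimate missed by 0.5 kcal/mol, too low; that is smaller than the card's mean error of 2.3 kcal/mol. At the saddle point, for C9-C1 eight of ten of the card's reactions have 2.11 Å to 2.24 Å; their median, the estimate, is 2.16 Å, and the calculation gives 2.15 Å, 0.01 Å from it; for O6-C2 eight of ten of the card's reactions have 2.20 Å to 2.38 Å; their median, the estimate, is 2.29 Å, and the calculation gives 2.39 Å, 0.10 Å from it. Which of the two forming bonds is the longer, the estimate has right: O6-C2. As judged by how far its bonds have changed, the saddle point is early.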